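The bond that has to be made in `CO[C:3](=[O:6])[CH-:4][N+:2]#[C:1]C1CCC1>>CO[c:3]1[o:6][c:1](C2CCC2)[n:2][cH:4]1` is C1-O6, and the drawing shows none that has to be broken outright. The step drawn here, read from left to right, is a ring closure of a C-acyl nitrile ylide to an oxazole. By bond order is meant the Wiberg bond order in the IAO basis.

Read the left-hand structure atom by atom, and trust nothing that is not drawn. C1 carries the cyclobutyl ring and is tied to N2 by a triple bond. N2 bears the formal positive charge and is joined to C4. C4 bears the formal negative charge and one hydrogen, and it is joined to C3. C3 holds the methoxy group and a double bond to O6. O6, C3, C4, N2 and C1 thus form an open chain, and the new bond joins its two ends. The product as drawn holds a five-membered ring, with the cyclobutyl and methoxy groups as its substituents. The hydrogen stays on C4.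

The drawing changes other bonds too. C3-O6 drops to a single bond. C4-C3 rises to a double bond. C1-N2 is a triple bond on the left and a ring bond on the right.

Energies need their terms stated, and a sceptic asks for them at the outset: the level is B3LYP-D3(BJ)/def2-SVP in the gas phase, the energies are given in electronic energy and a barrier is counted from the minimum at the reactant end of the path, unless something else is named. The path runs in one stage.

C1 and O6 are the atoms to watch along it. How far apart do they stand at the foot of the stretch, and at what energy? Once 2% of the stretch of the path in which the bonds change lies behind, the electronic energy at B3LYP-D3(BJ)/def2-SVP in the gas phase has come to 5.7 kcal/mol above the minimum at the reactant end of the path; C1-O6 measures 2.58 Å (bond order 0.10).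

Where on the stretch does the transition state lie? The transition state is reached at 37% of the stretch of the path in which the bonds change. How high is it? The calculation finds a 7.5 kcal/mol barrier at B3LYP-D3(BJ)/def2-SVP in the gas phase, in electronic energy, above the minimum at the reactant end of the path. Beside it stands a 5.9 kcal/mol barrier at ωB97M-V/def2-TZVP//B3LYP-D3(BJ)/def2-SVP in the gas phase, in electronic energy, above the minimum at the reactant end of the path. Is that transition state early or late, and judged by what? Early or late is judged here by the bond order: the forming bond has come 20% of its way at the transition state (early under 40%, late over 60%), which makes it early; the place on the way, in per cent of the stretch, is a second measure.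

Does C1-O6 stand any closer to a bond on the other side of the transition state? Once 52% of the stretch of the path in which the bonds change lies behind, the electronic energy at B3LYP-D3(BJ)/def2-SVP in the gas phase has come to 6.7 kcal/mol above the minimum at the reactant end of the path; C1-O6 measures 2.04 Å (bond order 0.38). At 52% of that stretch the path is not yet at its end: the energy there lies 27.9 kcal/mol above the minimum at the product end of the path. The step carries a reaction energy of -21.2 kcal/mol at B3LYP-D3(BJ)/def2-SVP in the gas phase, in electronic energy, between the minima at the two ends of the path.

And where on the stretch is C1-O6 half changed? C1-O6 is half changed at 64% of the stretch of the path in which the bonds change. B3LYP-D3(BJ)/def2-SVP puts this step's reaction energy too high: on the same geometries ωB97M-V/def2-TZVP gives -28.2 kcal/mol.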